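`c12oc(nc1cccc2)Nc1[nH][c:8](cn1)[O-:3].[CH2:4]([Br:1])C=C`

What are the barrier and the transition-state lengths of O3-C4 and C4-Br1 in the step `c12oc(nc1cccc2)Nc1[nH][c:8](cn1)[O-:3].[CH2:4]([Br:1])C=C>>c12c(oc(Nc3nc[c:8]([nH]3)[O:3][CH2:4]C=C)n1)cccc2.[Br-:1]`?

On seeing the structures, the forecaster reasoned that the anionic oxygen O3 would attack the allylic carbon C4 and expel bromide. As drawn, the step is an SN2 attack on an alkyl halide by an aryloxide. The drawn structures carry the negative charge on O3, which is bonded to C8 of a five-membered ring with two nitrogen atoms. C4 is the carbon of the allyl bromide that bears Br1. O3-C4 forms and C4-Br1 breaks, and bromide is the second product.

The forecaster judged the oxide to be an aryl-type oxygen anion with its charge spread into the ring and on into the amino-benzoxazole system. It reasoned that such an oxygen should be a softer and weaker nucleophile than a simple alkoxide, while the electron-rich five-membered ring should keep it reasonably reactive. The forecaster expected the pi system next to C4 to stabilise the transition state and bromide to leave well. The forecaster reasoned from these points to one figure for the barrier. The forecaster expected an overall exothermic step and so a transition state somewhat on the early side. It also reasoned that the delocalised nucleophile would have to come fairly close before charge moved across. The forecaster reasoned from this to one length each for O3-C4 and C4-Br1 at the saddle.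

The neural network potential OrbMol v2 produced both energies and geometries. The zero is the two partners' complex, in gas-phase electronic energy, if nothing else is said.

Now the height of the step. This step has a barrier of 8.6 kcal/mol. The blind forecast of 12.0 kcal/mol for the barrier proved 3.4 kcal/mol too high. The path was followed from a single starting conformer.

Next come the bonds at the transition state. Here, GFN2-xTB gave the Wiberg bond orders and the charges. The calculation gives O3-C4 with a bond order of 0.22 in the transition structure, C4-Br1 with a bond order of 0.48 and O3-C8 with a bond order of 1.36.

Then the bond to bromine. The optimised structures have C4-Br1 of length 1.98 Å at the start of the path and a C4-Br1 distance of 2.45 Å at the transition state. The forecast of 2.30 Å for C4-Br1 lay 0.15 Å too short.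

There remains the bond to oxygen. The product has O3-C4 at 1.45 Å at the path's product end, and the saddle point has O3-C4 of length 2.16 Å in the transition state. The guess of 2.03 Å for O3-C4 turned out 0.13 Å too short. The potential imitates ωB97M-V with def2-TZVPD.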